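`CC(C)=[C:5]=[O:4].CC[C:9](C)=[C:1]=O`

Look for C9-C5 and C1-O4, the two bonds to be made, in the reaction as drawn: `CC(C)=[C:5]=[O:4].CC[C:9](C)=[C:1]=O>>CC[C@@:9]1(C)[C:5](=C(C)C)[O:4][C:1]1=O`. The step drawn here, read from left to right, is a [2+2] cycloaddition of two ketenes to a 4-alkylidene beta-lactone (the diketene type).

Both molecules are ketenes, each a chain of three heavy atoms held by two double bonds. One of them, `CC(C)=[C:5]=[O:4]`, carries two methyl groups on its end carbon; its central carbon C5 has a double bond to O4. The other, `CC[C:9](C)=[C:1]=O`, carries a methyl group and an ethyl group on its end carbon C9. That end carbon has a double bond to the central carbon C1, and C1 has a double bond to an oxygen atom that bears no label. None of the four reacting atoms C9, C5, O4 and C1 carries a hydrogen.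

C9-C5 forms between the substituted end of the ethyl-bearing ketene and the central carbon of the dimethyl-bearing ketene. C1-O4 forms between the central carbon of the ethyl-bearing ketene and the oxygen of the dimethyl-bearing ketene. C9-C1 drops to a single bond, and C5-O4 drops to a single bond. Neither of these two atom pairs comes apart.

The product, `CC[C@:9]1(C)[C:1](=O)[O:4][C:5]1=C(C)C`, has a new four-membered ring that runs from C9 through C5 and O4 to C1 and back to C9. C9 now bears four carbon substituents and is a stereocentre, C5 bears an exocyclic double bond to the carbon with the two methyl groups, and C1 is the carbonyl carbon of the lactone.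

Electronic energies in the gas phase, barriers from the separated molecules; both levels on geometries from B3LYP-D3(BJ)/def2-SVP. Between B3LYP-D3(BJ)/def2-SVP and B3LYP-D3(BJ)/def2-TZVP this step's barrier moves by +3.0 kcal/mol: from 21.3 kcal/mol to 24.3 kcal/mol. Among the 266 steps of its class computed alike the median move is +2.5 kcal/mol; between +1.2 kcal/mol and +3.4 kcal/mol lie eight of ten: this step lies inside that span. Add the class's median to a barrier at B3LYP-D3(BJ)/def2-SVP: in eight of ten or more of these steps the sum lay within 1.3 kcal/mol of the barrier at B3LYP-D3(BJ)/def2-TZVP; on a next step of the class allow for as much. For this step the sum is 23.8 kcal/mol and the barrier at B3LYP-D3(BJ)/def2-TZVP 24.3 kcal/mol: 0.5 kcal/mol apart, within the allowance.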